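How does the hydrogen travel in `FC(F)(F)c1cccc([CH2:2]/[CH:5]=[CH:6]\[CH:1]=[CH2:8])c1>>FC(F)(F)c1cccc(/[CH:2]=[CH:5]/[CH:6]=[CH:1]\[CH3:8])c1`, and how high is the barrier it has to cross?

Seeing only the structures, the forecaster thought that the double bonds would shift by one position along the chain and come into conjugation with the aryl ring. Before we follow that reasoning, let us read the drawing together. C2 carries the aryl ring and H2, and the ring has a trifluoromethyl group meta to C2. From C2 the chain runs through C5, C6 and C1 to C8, a methylene end in the reactant and a methyl end in the product. H2-C2 breaks and H2-C8 forms. C2-C5 rises to a double bond and C6-C1 rises to a double bond, while C5-C6 drops to a single bond and C1-C8 drops to a single bond.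

As drawn, from left to right, this step is a [1,5]-sigmatropic hydrogen shift.

Now back to the forecaster. It pictured one concerted move through a cyclic arrangement of the five chain carbons and the migrating hydrogen. The forecaster expected the aryl group to matter in two ways. It reasoned that the step should be clearly exothermic because a diene conjugated with the ring should be more stable than one with an isolated benzylic methylene. The forecaster also reasoned that the ring could delocalize some radical-like or charge character at C2 at the transition state. That should bring the barrier below that of the same chain without the ring. The trifluoromethyl group was thought to be too remote to do more than slightly modulate this effect. From these points the forecaster inferred a barrier a little under that of the bare chain.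

For the geometry, the forecaster argued that an exothermic step should shift the transition state slightly toward the reactant. It expected the breaking H2-C2 bond to be somewhat less stretched than the forming H2-C8 bond, and it concluded that the transition state would be early.

Now we can go through the calculation one item at a time, starting with the energies. Unless something else is named, an energy here is an electronic energy at M06-2X/def2-TZVP on geometries from B3LYP-D3(BJ)/def2-SVP in the gas phase and a barrier is counted from the reactant at its lowest located minimum. The step as a whole comes with a reaction energy of -5.5 kcal/mol at M06-2X/def2-TZVP//B3LYP-D3(BJ)/def2-SVP in the gas phase, in electronic energy, between the reactant and the product, each at its lowest located minimum. For the climb, the calculation gives a 34.9 kcal/mol barrier at M06-2X/def2-TZVP//B3LYP-D3(BJ)/def2-SVP in the gas phase, in electronic energy, above the reactant at its lowest located minimum. The blind forecast of 33.0 kcal/mol for the barrier in electronic energy above the reactant at its lowest located minimum at M06-2X/def2-TZVP//B3LYP-D3(BJ)/def2-SVP in the gas phase came out 1.9 kcal/mol too low, which counts as a hit.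

Next, let us look at the saddle point itself, which has a single imaginary frequency of 1593i cm-1. H2-C2 makes up 52% of the stretching of the two forming and breaking bonds in the imaginary mode, and H2-C8 makes up 48% of the stretching of the two forming and breaking bonds in the imaginary mode.

Take the departing hydrogen next. The path opens with an H2-C2 distance of 1.10 Å at the reactant end of the path, and the saddle point has an H2-C2 distance of 1.42 Å at the transition state. The forecast of 1.39 Å for H2-C2 came out 0.03 Å too short, which counts as a hit.

The receiving carbon is the mirror question, so read its path from the far end. The computed path closes with an H2-C8 distance of 1.10 Å at the product end of the path, and back at the saddle point stands an H2-C8 distance of 1.45 Å at the transition state. The forecast of 1.47 Å for H2-C8 came out 0.02 Å too long, which counts as a hit.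

Distances are one way of seeing the structure, and bond orders are another. By bond order is meant the Wiberg bond order in the IAO basis, by charge the IAO charge, at B3LYP-D3(BJ)/def2-SVP. The two bonds to the hydrogen appear as H2-C2 with a bond order of 0.46 at the transition state and H2-C8 with a bond order of 0.45. Along the carbon chain, the saddle point has C2-C5 with a bond order of 1.30 and C6-C1 with a bond order of 1.42. The same chain also has C5-C6 with a bond order of 1.50 and C1-C8 with a bond order of 1.41.

How far has each bond to the hydrogen come? H2-C2 has made 50% of its change in bond order, and H2-C8 has made 46% of its change in bond order. On average the two forming and breaking bonds stand at 48% of their change in bond order.

That leaves the position of the saddle point on the path. The blind forecast that the transition state would be early does not hold: the saddle point is central.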